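`Clc1ccc([N:3]=[N+:1]=[N-:4])cc1.NC(=O)[CH:7]=[CH2:9]`

Which bonds change when this aryl azide and this unsaturated amide combine, and what barrier does the step have?

As drawn, a para-chlorophenyl ring sits on N3 at one end of the azide chain, and a primary amide group sits on C7 of the alkene, next to the terminal methylene carbon C9: `Clc1ccc([N:3]=[N+:1]=[N-:4])cc1.NC(=O)[CH:7]=[CH2:9]>>NC(=O)[C@H:7]1[N:4]=[N:1][N:3](c2ccc(Cl)cc2)[CH2:9]1`. The step drawn here, read from left to right, is a 1,3-dipolar cycloaddition of an azide to an alkene.

The azide is a chain of three nitrogens, N3, N1 and N4, with N1 in the middle. N3 alone of the three is joined to carbon, a carbon of the benzene ring, and the chlorine stands para to that position. N1 carries a formal positive charge and N4 a formal negative charge, and both N3-N1 and N4-N1 are drawn as double bonds. The alkene has its double bond between C7 and C9. C7 bears one hydrogen and the carbonyl carbon of the amide group, and C9 bears two hydrogens.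

N3-C9 forms between the aryl-bearing nitrogen and the methylene end, and N4-C7 forms between the negatively charged nitrogen and the amide-bearing carbon. C9-C7 drops to a single bond. N3-N1 drops to a single bond. N4-N1 is drawn double on both sides of the arrow.

The product holds a new five-membered ring of N3, N1, N4, C7 and C9, with no formal charge on any of its atoms. In it N3 bears the chlorophenyl ring, N1 and N4 bear no substituent, C9 bears two hydrogens, and C7 bears the amide group and one hydrogen, as a stereocentre drawn in one configuration.

Counted from the separated molecules; in this class two molecules meet at the saddle point; all at B3LYP-D3(BJ)/def2-SVP in the gas phase, the geometries and harmonic frequencies too. Vibrations keep half a quantum each even at absolute zero: the zero-point energy; its change on the way to the saddle point goes into the barrier. The barrier goes from 10.1 kcal/mol in electronic energy to 11.3 kcal/mol with zero-point energy: by +1.2 kcal/mol. Four in five of 470 counted reactions of the class show a correction from +0.9 kcal/mol to +1.4 kcal/mol, median +1.1 kcal/mol. What to try on a further reaction of the class: add 1.1 kcal/mol, allow a margin of 0.3 kcal/mol; at least four cases in five stayed inside that. Here: 10.1 kcal/mol plus 1.1 kcal/mol makes 11.2 kcal/mol, against 11.3 kcal/mol computed: 0.1 kcal/mol apart, inside the margin.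

How often such an estimate holds was counted on some computed cases of the class; for further cases it may hold less often.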